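Look at what sits on the reacting atoms in `CS[C:6](=[S:9])[O:7][C@:2](C)(CCOC(C)=O)[CH3:1]>>CS[C:6]([SH:9])=[O:7].CC(=O)OCC[C:2](C)=[CH2:1]`. C2 carries four groups: O7, a methyl group, C1, and a chain of two methylene groups that ends in the ester group. C1 is another methyl group, and one of its hydrogens will be called H1. O7 is joined to C6, and C6 also carries S9, drawn double, and a sulfur with a methyl group on it. What has to change between the two sides? The H1-S9 bond forms, the H1-C1 bond breaks and the C2-O7 bond breaks. C1-C2 rises to a double bond, O7-C6 rises to a double bond, and C6-S9 drops to a single bond.

The step drawn here, read from left to right, is a Chugaev elimination. Which atoms make up the saddle point's ring? At the saddle point the reacting atoms form a ring of six atoms: H1, C1, C2, O7, C6 and S9. That saddle point and the minima on both sides were optimised at B3LYP-D3(BJ)/def2-SVP, and every other level you meet today is a single point on those geometries. What is open? How high is the barrier, what does the reaction cost, and how far does each number differ from level to level?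

The setting, unless another is named: electronic energy, B3LYP-D3(BJ)/def2-SVP, the gas phase, with a barrier measured from the reactant at its lowest located minimum. How high, then? The calculation gives a 25.8 kcal/mol barrier above the reactant at its lowest located minimum, in electronic energy at B3LYP-D3(BJ)/def2-SVP in the gas phase. For the two sides of the step you have a 16.2 kcal/mol reaction energy between the separate, relaxed molecules of the two sides, in electronic energy at B3LYP-D3(BJ)/def2-SVP in the gas phase.

Now keep the basis set and swap the functional. This step now costs a 28.7 kcal/mol barrier above the reactant at its lowest located minimum, in electronic energy at PBE0-D3(BJ)/def2-SVP//B3LYP-D3(BJ)/def2-SVP in the gas phase. Its two sides come with a 19.3 kcal/mol reaction energy between the separate, relaxed molecules of the two sides, in electronic energy at PBE0-D3(BJ)/def2-SVP//B3LYP-D3(BJ)/def2-SVP in the gas phase. With B3LYP-D3(BJ)/def2-SVP as the reference, PBE0-D3(BJ)/def2-SVP//B3LYP-D3(BJ)/def2-SVP gives a barrier, counted from the reactant at its lowest located minimum, that is 2.9 kcal/mol higher, in electronic energy in the gas phase.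

What do you get if you stay with that functional and change the basis set? You get a 28.0 kcal/mol barrier above the reactant at its lowest located minimum, in electronic energy at PBE0-D3(BJ)/def2-TZVP//B3LYP-D3(BJ)/def2-SVP in the gas phase. Beside it stands a 12.8 kcal/mol reaction energy between the separate, relaxed molecules of the two sides, in electronic energy at PBE0-D3(BJ)/def2-TZVP//B3LYP-D3(BJ)/def2-SVP in the gas phase. With B3LYP-D3(BJ)/def2-SVP as the reference, PBE0-D3(BJ)/def2-TZVP//B3LYP-D3(BJ)/def2-SVP gives a barrier, counted from the reactant at its lowest located minimum, that is 2.2 kcal/mol higher, in electronic energy in the gas phase.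

Next comes another functional, with two basis sets. The first of the pair yields a 36.2 kcal/mol barrier above the reactant at its lowest located minimum, in electronic energy at M06-2X/6-31G(d)//B3LYP-D3(BJ)/def2-SVP in the gas phase. With it goes a 21.5 kcal/mol reaction energy between the separate, relaxed molecules of the two sides, in electronic energy at M06-2X/6-31G(d)//B3LYP-D3(BJ)/def2-SVP in the gas phase. With B3LYP-D3(BJ)/def2-SVP as the reference, M06-2X/6-31G(d)//B3LYP-D3(BJ)/def2-SVP gives a barrier, counted from the reactant at its lowest located minimum, that is 10.4 kcal/mol higher, in electronic energy in the gas phase.

And the second basis set of the pair? There you find a 33.3 kcal/mol barrier above the reactant at its lowest located minimum, in electronic energy at M06-2X/6-311+G(d,p)//B3LYP-D3(BJ)/def2-SVP in the gas phase. Alongside stands a 15.6 kcal/mol reaction energy between the separate, relaxed molecules of the two sides, in electronic energy at M06-2X/6-311+G(d,p)//B3LYP-D3(BJ)/def2-SVP in the gas phase. With B3LYP-D3(BJ)/def2-SVP as the reference, M06-2X/6-311+G(d,p)//B3LYP-D3(BJ)/def2-SVP gives a barrier, counted from the reactant at its lowest located minimum, that is 7.5 kcal/mol higher, in electronic energy in the gas phase.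

One level remains on your list. It yields a 30.6 kcal/mol barrier above the reactant at its lowest located minimum, in electronic energy at ωB97X-D/def2-TZVP//B3LYP-D3(BJ)/def2-SVP in the gas phase. For the two sides you now have a 10.0 kcal/mol reaction energy between the separate, relaxed molecules of the two sides, in electronic energy at ωB97X-D/def2-TZVP//B3LYP-D3(BJ)/def2-SVP in the gas phase. With B3LYP-D3(BJ)/def2-SVP as the reference, ωB97X-D/def2-TZVP//B3LYP-D3(BJ)/def2-SVP gives a barrier, counted from the reactant at its lowest located minimum, that is 4.8 kcal/mol higher, in electronic energy in the gas phase.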